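Cyanomethyl member: `[N-:2]=[N+:9]=[O:5].C/[CH:4]=[CH:1]/CC#N>>C[C@@H:4]1[O:5][N:9]=[N:2][C@H:1]1CC#N`. Propyl member: `[N-:2]=[N+:9]=[O:5].CCC/[CH:1]=[CH:4]/C>>CCC[C@@H:1]1[N:2]=[N:9][O:5][C@H:4]1C`. The two reactions shown share their class: either one, taken from left to right as drawn, is a 1,3-dipolar cycloaddition of nitrous oxide to an alkene.

One change between the two: the cyanomethyl group on C1 of the cyanomethyl member is a propyl group on C1 of the propyl member. Left-hand side of each: nitrous oxide, the chain N2, N9, O5, plus an open-chain alkene with its double bond between C1 and C4. Right-hand side of each: one molecule, a five-membered ring running C1, C4, O5, N9, N2 and back to C1. The bond changes are the same in both members. O5-C4 forms and N2-C1 forms, two new bonds that close the ring. C4-C1 drops to a single bond, and O5-N9 drops to a single bond. The changed group sits directly on C1, an atom whose bonds change, on both sides: on an alkene carbon at the left, on the ring carbon bonded to N2 at the right. In the cyanomethyl member a methylene carbon links it to C1, with the cyano group one atom beyond. In the propyl member a methylene carbon is also the link, with the rest of the chain beyond it.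

Which member has the lower, that is the more negative, reaction energy is said only for differences above 1.0 kcal/mol; right-hand side less left-hand side, taken between the separate, relaxed molecules of the two sides: that is either member's reaction energy; structures are not part of the comparison: reactants and products are the gas-phase ones in both media; neither the kind of energy nor the level changes: each number is an electronic reaction energy at B3LYP-D3(BJ)/def2-SVP. The cyanomethyl member has a reaction energy of -8.0 kcal/mol in the gas phase, the propyl member one of -9.6 kcal/mol; the propyl member's reaction energy is the lower of the two, by 1.6 kcal/mol. The reaction energies in a conductor-like polarizable continuum model of toluene are -9.3 kcal/mol (the cyanomethyl member) and -11.2 kcal/mol (the propyl member): a difference of 1.9 kcal/mol, and the propyl member lies lower. Run the propyl member's reaction forwards and the cyanomethyl member's backwards, on paper: the energy of that exchange is the propyl member's reaction energy less the cyanomethyl member's. The cyanomethyl member's reaction energy shifts by -1.3 kcal/mol between the gas phase and the conductor-like model of toluene; the propyl member's shifts by -1.6 kcal/mol; with its sign, the difference is -1.6 kcal/mol before and -1.9 kcal/mol after the change, 0.3 kcal/mol apart. From 211 reactions of this class 242 pairs were formed and counted: one reaction energy shifts by 1.0 kcal/mol and a pair's difference by 0.3 kcal/mol (median sizes); in eight pairs out of ten the difference changes by 0.6 kcal/mol at most; a lower member is named in the gas phase in 177 pairs; in the conductor-like model of toluene that member stays lower in 166, gives way in none, and the call is too close in 11; this pair was itself counted for the class. On a further pair from this class, the difference in the gas phase is kept as the estimate in the conductor-like model of toluene, with 0.6 kcal/mol either way covering eight cases out of ten; in 166 of the 177 ranked pairs the lower member stays the same; for a single reaction energy the median shift is 1.0 kcal/mol: at least twice a difference's 0.3 kcal/mol; whether the continuum model is right in itself, these counts do not say. Held against that rule, this pair's difference changes by 0.3 kcal/mol, within the rule's 0.6 kcal/mol; in the gas phase as in the conductor-like model of toluene, the lower reaction energy belongs to the propyl member.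

How often such an estimate holds was counted on some computed cases of the class; for further cases it may hold less often.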